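Can you walk me through how this anion turns into the isocyanate, bond by bond?

Gladly, and we start with the drawing. Here is the step: `CC(C)(C)[C:2]1([C:7](=O)[N-:8][Br:5])CCC1>>CC(C)(C)[C:2]1([N:8]=[C:7]=O)CCC1.[Br-:5]`. The carbon C2 is a member of a four-membered ring, and it also carries a tert-butyl group and the carbonyl carbon C7. On C7 sit the oxygen and N8, and N8 bears the negative formal charge and the bromine Br5.

The step drawn here, read from left to right, is a Hofmann rearrangement of an N-haloamide anion to an isocyanate and a halide ion.

Now compare the two sides, atom by atom. One bond forms and two break: C2-N8 is the new bond, C2-C7 breaks, and N8-Br5 breaks to release the bromide ion. C7-N8 rises to a double bond. N8 therefore trades partners: on the left it is joined to C7 and Br5, on the right to C7 and C2. The negative charge stands on N8 on the left and on the bromide ion on the right. The oxygen stays on C7, and the ring and the tert-butyl group are drawn alike on both sides.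

That much comes from the drawing alone, and several questions stay open. We take each one where the path reaches it, and for that we need the calculation.

What follows is electronic energy at B3LYP-D3(BJ)/ma-def2-SVP (with p functions on hydrogen) in a conductor-like polarizable continuum model of water, with each barrier counted from the minimum at the reactant end of the path, wherever nothing else is named; the geometries were optimised in that medium too. Bond orders are Wiberg bond orders in the IAO basis. The path runs in one stage.

Look at the bonds around C2 and N8 on the climb: at 25% of the stretch of the path in which the bonds change, the electronic energy at B3LYP-D3(BJ)/ma-def2-SVP (with p functions on hydrogen) in a conductor-like polarizable continuum model of water is 11.0 kcal/mol above the minimum at the reactant end of the path, with C2-N8 at 2.27 Å (bond order 0.11), C2-C7 at 1.68 Å (0.72), N8-Br5 at 2.39 Å (0.58).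

Where does the transition state lie? The transition state is reached at 36% of the stretch of the path in which the bonds change.

How high is the climb to it? The calculation finds a barrier that comes to 13.0 kcal/mol above the minimum at the reactant end of the path, in electronic energy at B3LYP-D3(BJ)/ma-def2-SVP (with p functions on hydrogen) in a conductor-like polarizable continuum model of water. A second calculation arrives at a barrier that comes to 17.7 kcal/mol above the minimum at the reactant end of the path, in electronic energy at ωB97M-V/def2-TZVP//B3LYP-D3(BJ)/ma-def2-SVP (with p functions on hydrogen) in a conductor-like polarizable continuum model of water.

How far have the three bonds changed at that saddle point? At the transition state the three forming and breaking bonds stand, on average, at 41% of their change in bond order; under 40% counts as early and over 60% as late, so it is central; the per cent of the stretch measures something else, the place on the way.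

Do N8-Br5 and C2-N8 change together or one after the other? Along the path N8-Br5 changes before C2-N8.

Where does each bond pass the middle of its change? N8-Br5 reaches half of its change at 31% of the stretch of the path in which the bonds change, C2-C7 reaches half of its change at 40% of that stretch, and C2-N8 reaches half of its change at 59% of that stretch.

Turn once more to C2, N8 and Br5: at 99% of the stretch of the path in which the bonds change, the electronic energy at B3LYP-D3(BJ)/ma-def2-SVP (with p functions on hydrogen) in a conductor-like polarizable continuum model of water is 32.8 kcal/mol below the minimum at the reactant end of the path, with C2-N8 at 1.50 Å (bond order 0.87), C2-C7 at 2.19 Å (0.05), N8-Br5 at 3.21 Å (0.01).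

From the point at 99% of that stretch the energy has 16.9 kcal/mol yet to fall to the minimum at the product end of the path. The whole step shows a reaction energy that comes to -49.7 kcal/mol between the minima at the two ends of the path, in electronic energy at B3LYP-D3(BJ)/ma-def2-SVP (with p functions on hydrogen) in a conductor-like polarizable continuum model of water.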